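The bond to be made and the bond to be broken are named by the labels in `N[C:9](N)=[C:8](O)[CH:5]=[O:6]>>N[CH:9](N)[C:8](O)=[C:5]=[O:6]`: C9-H5 forms and C5-H5 breaks. In this step a carbon-hydrogen bond forms, a carbon-hydrogen bond breaks, a carbon-carbon single bond becomes a double bond and a carbon-carbon double bond becomes a single bond; the steps of its class, steps that start from one molecule, taken from a public data set and computed anew, all share this pattern of bonds between the same elements. The sorting looks at the changing bonds and at which of them share an atom, at nothing beyond in the molecule; the members hold up to 8 non-hydrogen atoms. The reactant is an open chain of three carbon atoms. C9 stands at one end of the chain, bears two amino groups and is joined by a double bond to C8. C8 carries a hydroxyl group and is joined by a single bond to C5. C5, at the other end, is an aldehyde carbon: it bears H5 and has a double bond to O6. C5 and C9 are both bonded to C8 and share no bond of their own, and H5 passes from the one to the other within a single molecule. Both structures are neutral, with no formal charge on any atom. At the saddle point, four of the five named atoms form a ring, and the remaining labelled atom lies outside it. The product is a ketene: C8-C5 rises to a double bond and C8-C9 drops to a single bond, leaving C5 with double bonds to C8 and O6 and with no hydrogen. C9 now bears the former H5 and both amino groups. On geometries from B3LYP-D3(BJ)/def2-SVP throughout: electronic energies in the gas phase, with barriers from the minimum at the reactant end of the path. From B3LYP-D3(BJ)/def2-SVP to ωB97M-V/def2-TZVP this step's barrier goes from 64.8 kcal/mol to 66.0 kcal/mol: by +1.2 kcal/mol. Of its class 194 steps are computed alike: for them that move has a median of +2.6 kcal/mol, and eight of ten lie between +1.6 kcal/mol and +4.5 kcal/mol: this step lies under the lower end of that span. The barrier at B3LYP-D3(BJ)/def2-SVP with the class's median added came within 1.9 kcal/mol of the barrier at ωB97M-V/def2-TZVP in eight of ten or more of these steps: allow for as much on a next step of the class. This step's own barriers, 64.8 kcal/mol at B3LYP-D3(BJ)/def2-SVP and 66.0 kcal/mol at ωB97M-V/def2-TZVP, differ by 1.2 kcal/mol; once the median is added the distance is 1.4 kcal/mol (the sum: 67.4 kcal/mol): within the allowance; for this one step adding the median widens the miss; the allowance is the greater distance from the median to an end of the span, so a step past the end nearer the median may still lie within it. This step is itself among the 194 steps counted.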